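Around the reacting atoms of `N#Cc1cccc([C:3]2=[CH:4][CH2:7][O:9][S@@:6](=O)[CH2:5]2)c1`, the groups can be read directly from the drawing. C3 carries a phenyl ring with a cyano group at a meta position, and a double bond joins C3 to C4, which bears one hydrogen. C5 and C7 are methylene carbons: C5 stands between C3 and S6, and C7 stands between C4 and O9. S6 holds C5, O9 and a doubly bonded oxygen outside the ring. C3, C4, C7, O9, S6 and C5 make up a six-membered ring of four carbons, one oxygen and one sulfur. The partner structure `N#Cc1cccc([C:3]2=[CH:4][CH2:7][O:9][S@:6](=O)[CH2:5]2)c1` has the same connections and differs in the configuration drawn at S6. The two are mirror images, and either enantiomer can take either of the paths that follow, endo or exo.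

The reaction of the endo member is drawn as `N#Cc1cccc([C:3]2=[CH:4][CH2:7][O:9][S@@:6](=O)[CH2:5]2)c1>>N#Cc1cccc([C:3]([CH:4]=[CH2:7])=[CH2:5])c1.O=[S:6]=[O:9]`, and that of the exo member as `N#Cc1cccc([C:3]2=[CH:4][CH2:7][O:9][S@:6](=O)[CH2:5]2)c1>>N#Cc1cccc([C:3]([CH:4]=[CH2:7])=[CH2:5])c1.O=[S:6]=[O:9]`. C5-S6 breaks and C7-O9 breaks. C5-C3 rises to a double bond, C4-C7 rises to a double bond, O9-S6 rises to a double bond, and C3-C4 drops to a single bond. The carbon chain leaves as the diene `C=CC(=C)c1cccc(C#N)c1`, and S6 leaves with its two oxygens as `O=S=O`. Both members share this whole list of bond changes, and the fork lies in the two names, endo and exo. In each member the reacting atoms form a ring of six atoms at the transition state. The question is how two transition states built from one list of bond changes compare.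

The forecaster reasoned that the cyanophenyl group on C3 would stabilise the developing diene equally in both paths. The forecaster judged that the remote cyano group would also act identically in the two. It reasoned that the discrimination would rest on the sulfur centre. The forecaster pictured the oxygen outside the ring lying over the forming pi system in the endo arrangement. It thought that the lone pairs of this oxygen would help that transition state. The exo arrangement was expected to lose this overlap by placing the oxygen outward. The forecaster expected that the endo path would have the lower barrier, and it guessed a value for the gap.

Energies are given in electronic energy at ωB97M-V/def2-TZVP//B3LYP-D3(BJ)/def2-SVP in the gas phase, unless something else is named, and a barrier is counted from the reactant at its lowest located minimum. Now the two barriers. The blind forecast that the endo path would have the lower barrier holds: the barrier in electronic energy above the reactant at its lowest located minimum at ωB97M-V/def2-TZVP//B3LYP-D3(BJ)/def2-SVP in the gas phase on the exo path, 26.2 kcal/mol, is higher than that on the endo path, 23.3 kcal/mol. On the size of the separation, the blind forecast of 2.0 kcal/mol for the gap by which the endo path would lie below the other, both barriers taken in electronic energy above the reactant at its lowest located minimum at ωB97M-V/def2-TZVP//B3LYP-D3(BJ)/def2-SVP in the gas phase, came out 0.9 kcal/mol too small, which counts as a hit. Between these two computed structures, the endo path is favoured over the exo path, of the paths computed, and the barrier in electronic energy above the reactant at its lowest located minimum at ωB97M-V/def2-TZVP//B3LYP-D3(BJ)/def2-SVP in the gas phase of the endo path lies 2.9 kcal/mol below that of the exo path.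

The next question concerns the two transition states themselves. By bond order is meant the Wiberg bond order in the IAO basis, by charge the IAO charge, at B3LYP-D3(BJ)/def2-SVP. The place of each saddle point along its path is the first thing to settle. The transition state is central in both paths. The two breaking bonds, C5-S6 and C7-O9, and the atoms at their ends come next. The two paths are about the same in the mean share of their change in bond order that the two breaking bonds have made, the charge on C5, the charge on C7, the charge on S6 and the synchronicity, all at the transition state. O9 is the ring oxygen that ends up in `O=[S:6]=[O:9]`, and its charge can be read for each member. The calculation places -0.69 e on O9 at the endo transition state, beside -0.67 e on O9 at the exo transition state.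

Each path can start from a reactant with either configuration at S6 and ends on the product side named above. For the overall change, the reaction energy in electronic energy between the separate, relaxed molecules of the two sides at ωB97M-V/def2-TZVP//B3LYP-D3(BJ)/def2-SVP in the gas phase on the exo path, 9.7 kcal/mol, and that on the endo path, 9.7 kcal/mol, are about the same. The barriers can also be read at the level used for the geometries. The calculation also reports that the barrier in electronic energy above the reactant at its lowest located minimum at B3LYP-D3(BJ)/def2-SVP in the gas phase on the endo path, 18.9 kcal/mol, is lower than that on the exo path, 21.3 kcal/mol.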